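`O=C(O)c1cc[cH:9][c:3](-[c:8]2[n:5]cc[n:4][c:11]2-[c:2]2[cH:1]c(Cl)cc[c:6]2[O:10]Cc2ccccc2)c1`
`O=C(O)c1cc[cH:16][c:18](-[n:15]2[cH:19]c[n:21][c:20]2-[c:22]2[c:14]([O:13]Cc3ccccc3)ccc(Cl)[cH:17]2)c1`

The first case is built from a benzoic acid ring whose C3, meta to the carboxylic acid, is bonded through C3-C8 to a pyrazine; the neighbouring pyrazine carbon C11 is bonded through C11-C2 to a benzene ring, which carries a benzyl ether at C6-O10 and a chlorine para to C6: `O=C(O)c1cc[cH:9][c:3](-[c:8]2[n:5]cc[n:4][c:11]2-[c:2]2[cH:1]c(Cl)cc[c:6]2[O:10]Cc2ccccc2)c1` (molecule A). The second case keeps the benzoic acid ring and the chlorinated benzene ring with its benzyl ether, and an imidazole takes the place of the pyrazine: C18 of the acid ring is bonded to the ring nitrogen through C18-N15, and the adjacent imidazole carbon C20 is bonded through C20-C22 to the benzene ring, where C14-O13 holds the benzyl ether: `O=C(O)c1cc[cH:16][c:18](-[n:15]2[cH:19]c[n:21][c:20]2-[c:22]2[c:14]([O:13]Cc3ccccc3)ccc(Cl)[cH:17]2)c1` (molecule B).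

In each the step is a turn around the bond that joins two aromatic rings, by way of the flat form. In both molecules the moving bond runs from a carbon of the nitrogen ring to the chlorinated benzene ring, and at the benzene end the substituents are the same. What differs at the moving part is the nitrogen ring, a pyrazine against an imidazole, with the acid ring held at carbon in the one and at nitrogen in the other. The source of structures and energies is the neural network potential OrbMol v2.

The account begins with the pyrazine case. Of the four atoms beside the axis of molecule A, C6 bears an ether oxygen, C1 bears a hydrogen, C8 bears an aryl ring and N4 is bare. Going through the plane brings C8 of molecule A past C1 and N4 past C6. In the form it leaves the twist about C11-C2 of molecule A is about 65°, at the transition state 6°, in the form it reaches about 65°. The torsion C8-C11-C2-C6 of molecule A is -174° in the transition state. A turn about C3-C8 of molecule A comes with the motion. At the transition state, where C8 of molecule A meets C1, C3···H1 is down to 2.19 Å. Where N4 of molecule A passes C6, N4···O10 closes to 2.56 Å in the transition state. C11-C2 of molecule A goes from 1.49 Å in the form it leaves to 1.50 Å in the transition structure and to 1.49 Å in the form it reaches. The angle C11-C2-C1 of molecule A is 120° in the form it leaves, 121° at the transition state and 120° in the form it reaches. The measure is gas-phase electronic energy, from the first minimum. The passage through the plane demands a climb of 14.4 kcal/mol to the saddle point for molecule A. A single starting conformer stands behind each barrier. The end minus the start of molecule A is 0.6 kcal/mol, too little to call one the lower. The potential stands in for ωB97M-V with def2-TZVPD.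

The account turns to the imidazole case. Next to the axis of molecule B, N21 is bare, N15 bears an aryl ring, C17 bears a hydrogen and C14 bears an ether oxygen. In the flat form of molecule B N15 lines up with C17, and N21 with C14. In the form it leaves the twist about C20-C22 of molecule B is about 85°, at the transition state 1°, in the form it reaches about 75°. The dihedral angle N15-C20-C22-C14 of molecule B measures -179° in the transition structure. C18-N15 of molecule B turns as well on the way. At the saddle point, where N15 of molecule B meets C17, C18···H17 is down to 2.24 Å. Where N21 of molecule B passes C14, N21···O13 closes to 2.63 Å at the saddle point. At the transition state the angle C20-C22-C17 of molecule B comes to 122°; it is 120° in the form it leaves and 120° in the form it reaches. The same kind of passage here demands a barrier of 8.8 kcal/mol for molecule B, and the calculation yields a barrier of 7.5 kcal/mol for the way back of molecule B. Each molecule has one located transition state here, and more may exist. The second minimum of molecule B sits 1.3 kcal/mol above the first.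

The barrier of molecule A is 5.6 kcal/mol higher than that of molecule B. The pyrazine of the first case and the imidazole of the second stand on either side of that figure. These are different molecules, so a gap in barrier need not come from the axis alone.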